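Which bonds have to be made and broken in `O=C(C(F)(F)F)/[C:3](=[CH:6]/[CH:5]=[CH2:8])[CH:2]=[CH2:1]>>O=C(C(F)(F)F)[C:3]1=[CH:2][CH2:1][CH2:8][CH:5]=[CH:6]1`?

C8-C1 forms, and it is the one new link between atoms; no link between atoms is lost. The remaining changes are changes of bond order along the same carbon chain. C8-C5 drops to a single bond, C6-C3 drops to a single bond and C2-C1 drops to a single bond. C5-C6 rises to a double bond and C3-C2 rises to a double bond.

What does the starting structure offer for this? Read along the chain of the reactant `[CH2:8]=[CH:5]/[CH:6]=[C:3](\[CH:2]=[CH2:1])C(=O)C(F)(F)F`, C1 is double-bonded to C2, C2 is single-bonded to C3, C3 is double-bonded to C6, C6 is single-bonded to C5, and C5 is double-bonded to C8. That makes three conjugated double bonds in a row, with the methylene ends C1 and C8.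

Can those two ends reach each other? As drawn, C2 and C5 stand cis across the double bond between C3 and C6, and the trifluoroacetyl group on C3 stands trans to C5. Both vinyl arms therefore lie on one side of that double bond, so C1 and C8 can meet.

What stands at the other end of the arrow? The product `O=C([C:3]1=[CH:2][CH2:1][CH2:8][CH:5]=[CH:6]1)C(F)(F)F` has a six-membered ring of C1, C2, C3, C6, C5 and C8. C1 and C8 are methylene carbons joined to each other, and the two ring double bonds lie between C2 and C3 and between C5 and C6.

What becomes of the trifluoroacetyl group? It stays on C3 throughout, and none of its own bonds changes as drawn.

How high is the barrier to closing C8-C1?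

Energies are electronic, at B3LYP-D3(BJ)/def2-SVP; the barrier is counted from the minimum at the reactant end of the path; each number in a solvent rests on single points at the gas-phase geometries and is set against the gas phase; 0.5 kcal/mol or less counts as about the same.

The calculation assigns the closure of C8-C1 a barrier of 18.5 kcal/mol in the gas phase.

In acetonitrile the conductor-like model lowers the barrier by 0.4 kcal/mol and SMD lowers it by 1.0 kcal/mol: the first counts as about the same as in the gas phase.

In toluene the conductor-like model lowers the barrier by 0.2 kcal/mol and SMD lowers it by 0.7 kcal/mol: the first counts as about the same as in the gas phase.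

Acetonitrile and toluene leave the barrier about where the other does, 0.2 kcal/mol apart, both in the conductor-like model.

Charges are IAO charges.

The labelled atoms are the six chain carbons C1, C2, C3, C5, C6 and C8 as drawn, and at them C8-C1 forms, C5-C6 and C3-C2 rise to double bonds, and C8-C5, C6-C3 and C2-C1 drop to single bonds.

Signs aside, the labelled atoms bear about as much charge at the transition state as at the reactant end of the path.

Of every 100 steps computed alike whose labelled atoms bear about as much charge, signs aside, at the transition state, acetonitrile in the conductor-like model lowers the barrier in 47, leaves it about the same in 35 and raises it in 18: this step is one of the 35 with about the same barrier; in SMD acetonitrile lowers this step's barrier.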